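The reaction as drawn: `[BH3-:5][NH3+:3].C/[N:4]=[CH:7]/c1ccncc1>>[BH2:5][NH2:3].C[NH:4][CH2:7]c1ccncc1`. The step drawn here, read from left to right, is a transfer of two hydrogens from an amine borane to an imine.

H3-N4 and H5-C7 have to be made, and H3-N3 and B5-H5 have to be broken. H3 passes from N3 to N4, and H5 passes from B5 to C7. The amine borane carries three hydrogens on N3, one of them H3, and three on B5, one of them H5. As drawn, N3 bears a positive formal charge and B5 a negative one. In the imine, N4 bears a methyl group and is double-bonded to C7. C7 holds one hydrogen and a six-membered pyridine ring, joined through the ring carbon opposite the ring nitrogen. C7-N4 drops to a single bond. On the amine side of the products, N4 bears the methyl group, the former H3 and C7, while C7 holds the former H5 and its original hydrogen beside the ring. The boron partner comes out neutral as drawn, with two hydrogens left on B5 and two on N3.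

The structures are the gas-phase ones throughout, and a solvent model is laid on them in single-point calculations; the zero of every barrier is the separated molecules; one level serves throughout, B3LYP-D3(BJ)/def2-SVP, and the energies are electronic. In the gas phase this step's barrier is 6.8 kcal/mol; in a conductor-like polarizable continuum model of acetonitrile it is 16.1 kcal/mol, and the shift is +9.3 kcal/mol. With 117 steps of this class counted, this change of medium moves the barrier by +9.4 kcal/mol in the median; +6.9 kcal/mol to +11.1 kcal/mol covers eight of ten steps; this step, itself counted, lies within that span. Should a further step of the class come up, the estimate of the barrier in the conductor-like model of acetonitrile is the value in the gas phase plus 9.4 kcal/mol; the margin on that is 2.5 kcal/mol, the farthest that the span runs from its median; no error of a continuum model is in that margin, only the spread of the shift. This step's barrier by the rule is 6.8 kcal/mol plus 9.4 kcal/mol, which is 16.2 kcal/mol; the calculation in the conductor-like model of acetonitrile gives 16.1 kcal/mol; the two lie 0.1 kcal/mol apart, inside the margin; had nothing been added, 9.3 kcal/mol would lie between the two. B3LYP-D3(BJ)/def2-SVP puts this step's gas-phase barrier too low: on the same geometries ωB97M-V/def2-TZVP gives 13.9 kcal/mol.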